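`COC(=O)[N:9]=[N+:8]=[N-:2].C[C:1](C)=[CH:4]C(=O)C(F)(F)F`

Start with the ring of five atoms in which the bonds change: N9, N8 and N2 from the azide, C1 and C4 from the alkene. Here is the step as drawn, with those atoms labelled: `COC(=O)[N:9]=[N+:8]=[N-:2].C[C:1](C)=[CH:4]C(=O)C(F)(F)F>>COC(=O)[N:9]1[N:8]=[N:2][C:1](C)(C)[C@H:4]1C(=O)C(F)(F)F`. The step drawn here, read from left to right, is a 1,3-dipolar cycloaddition of an azide to an alkene.

Now read the structures with me, and take the azide chain to begin with. N9 carries the methoxycarbonyl group and is joined to N8, and N8 is joined to N2, the end atom of the chain. In the alkene, C1 carries two methyl groups, and C4 carries one hydrogen and the trifluoroacetyl group. C1 and C4 are joined by the double bond.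

Next, look at the product side of the drawing. You will find two new bonds there, N9-C4 and N2-C1, and these two close the ring. C4-C1 drops to a single bond. N9-N8 drops to a single bond too. The methoxycarbonyl group stays on N9, outside the ring. C1 keeps its two methyl groups, and C4 keeps its hydrogen and its trifluoroacetyl group. C4 is drawn as a stereocentre in the product. One detail of shape comes from the calculation: the transition state is s-cis, with the oxygen of the carbonyl group on C4 on the same side of its bond to C4 as the double bond C4-C1.

Now we walk the path, and you need two conventions for that: energies are given in electronic energy at B3LYP-D3(BJ)/def2-SVP in the gas phase and a barrier is counted from the complex of the two partners, unless something else is named, and charges are IAO charges and bond orders are Wiberg bond orders in the IAO basis.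

Where does the transition state lie? The transition state comes at 46% of the stretch of the path in which the bonds change. Take N9-C4 and N2-C1 at that saddle point: 46% into the stretch of the path in which the bonds change, the electronic energy at B3LYP-D3(BJ)/def2-SVP in the gas phase stands at 26.5 kcal/mol above the complex of the two partners; N9-C4 is 2.13 Å long (bond order 0.33), N2-C1 is 2.02 Å long (0.42).

How high is the saddle point? Computed, the climb comes out as a barrier of 26.5 kcal/mol above the complex of the two partners, in electronic energy at B3LYP-D3(BJ)/def2-SVP in the gas phase. Beside it stands a barrier of 30.7 kcal/mol above the complex of the two partners, in electronic energy at ωB97M-V/def2-TZVP//B3LYP-D3(BJ)/def2-SVP in the gas phase.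

How far have the bond changes come at the transition state? Judged by how far the bond changes have come at the transition state, 39% on average (under 40% early, over 60% late), the transition state is early; the per cent of the stretch says where it lies on the way, which is another measure. For the path as a whole, along the path the bonds change in one stage.

Look at N9-C4 and N2-C1 again on the far side of the saddle point: 97% into the stretch of the path in which the bonds change, the electronic energy at B3LYP-D3(BJ)/def2-SVP in the gas phase stands at 0.1 kcal/mol above the complex of the two partners; N9-C4 is 1.60 Å long (bond order 0.88), N2-C1 is 1.53 Å long (0.92). The path goes on beyond the point at 97% of that stretch: the energy there is still 12.5 kcal/mol above the minimum at the product end of the path. For the whole step the calculation gives a reaction energy of -12.4 kcal/mol between the minima at the two ends of the path, in electronic energy at B3LYP-D3(BJ)/def2-SVP in the gas phase.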